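Which bonds have to be made here, and which have to be broken? Read them off the reaction as drawn, from left to right: `O=S(=O)(c1ccccc1)[CH:8]=[N+:4]=[N-:9].FC(F)[C:3]#[CH:6]>>O=S(=O)(c1ccccc1)[C@@H:8]1[N:4]=[N:9][CH:6]=[C:3]1C(F)F`. The step drawn here, read from left to right, is a 1,3-dipolar cycloaddition of a diazo compound to an alkyne. Two bonds form, C8-C3 and N9-C6. What has to break? Nothing outright: every pair of atoms joined on the left stays joined on the right, and what you see between them is a change of order. C8-N4 drops to a single bond, and C3-C6 drops to a double bond. N9-N4 is drawn as a double bond on both sides of the arrow.

Now the two molecules. On the left you have a diazo compound, a chain of three atoms: C8, then N4 with a formal plus charge, then the end nitrogen N9 with a formal minus charge. What sits on C8? One hydrogen and a phenylsulfonyl group, whose sulfur carries two oxygens and the phenyl ring. The partner is a terminal alkyne. Its end carbon C6 bears one hydrogen, and its inner carbon C3 bears a difluoromethyl group. Which end meets which? C8 goes to C3, the carbon with the difluoromethyl group, and N9 goes to C6, the carbon with the hydrogen. At the saddle point the reacting atoms make a ring of five atoms.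

What is new in the product is a five-membered ring that carries no formal charge. C8 is its one saturated carbon, and it bears the hydrogen and the phenylsulfonyl group. C3 bears the difluoromethyl group and C6 its hydrogen.

On geometries from B3LYP-D3(BJ)/def2-SVP throughout: electronic energies in the gas phase, with barriers from the separated molecules. This step's barrier reads 17.7 kcal/mol at B3LYP/def2-SVP and 8.0 kcal/mol at B3LYP-D3(BJ)/def2-SVP, a move by -9.7 kcal/mol. That move has a median of -7.9 kcal/mol in its class (226 steps computed alike) and runs from -9.7 kcal/mol to -6.2 kcal/mol in eight of ten: this step lies at the lower edge of that span. A next step of this class computed alike: its barrier at B3LYP/def2-SVP plus the class's median, give or take 1.8 kcal/mol, is what to expect at B3LYP-D3(BJ)/def2-SVP: it held in eight of ten or more of these steps. Tried on this step: 9.8 kcal/mol expected, 8.0 kcal/mol found at B3LYP-D3(BJ)/def2-SVP: off by 1.8 kcal/mol, inside the allowance.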